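How high is the barrier for this turn? I start from the drawing.

`[c:1]1([NH:3][C:5]([C@@H]2CCCN2C(=O)C2CC2)=[O:2])sc2CCCCc2[c:4]1C(=O)NCCOC`

I read it atom by atom. C5 carries O2 and joins N3. N3 carries H3 and joins C1 of a thiophene ring. The moving part is C5-N3. The motion is a turn around the bond from carbon to nitrogen of an N-aryl amide. I look at what surrounds it. C4 sits beside C1 and carries a carboxamide with a methoxyethyl tail. C5 also joins a pyrrolidine, and a cyclopropane carbonyl sits on the ring nitrogen of that pyrrolidine. A saturated carbon ring is fused to the thiophene. The origin of both geometries and energies is a neural network potential, OrbMol v2. Here I go through the forecaster's thinking.

Shown the structures, the kind of step and a remark on the starting form, and no number, the forecaster took the start for the usual amide arrangement, with C1 on the side of O2, H3 reaching for the carboxamide oxygen on C4, and O2 resting near the sulfur. It reasoned that turning about C5-N3 broke the nitrogen's donation into the carbonyl, a donation already weakened by the pull of the electron-poor thiophene, and that this argued for a slightly lower barrier than in a simple alkyl amide. It then weighed the other side: the contacts of the start were partly lost on the way up, the acylated pyrrolidine hindered the passage, and the gas phase offered nothing to stabilise a polar ground state, though it was a mistake to count this last point on that side, since a less stabilised ground state lowers an amide's barrier. For the end it pictured H3 on the side of O2 and the branched ring carbon facing C1 and the sulfur. It judged that H3 probably kept its bond to the carboxamide oxygen, but that the contact between sulfur and oxygen was gone, the clash was real and the dipoles aligned less well, and it placed that form clearly above the start. At the transition state it saw the nitrogen pyramidalise and the bond lose its double-bond character, and it stretched C5-N3 to match.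

Now the calculation. The zero is the starting form, with gas-phase electronic energy. I read off a barrier of 21.1 kcal/mol. The barrier rests on one starting conformer. The guess for the barrier, 18.0 kcal/mol, came out 3.1 kcal/mol too low. The step ends 13.7 kcal/mol above its start, and I also get a return barrier of 7.4 kcal/mol. On the end minus the start the forecaster named 6.5 kcal/mol, which is 7.2 kcal/mol too low. I keep the origin of these values in mind. OrbMol v2 approximates ωB97M-V/def2-TZVPD. Now I follow the atoms. In the first minimum C1 stands on the side of O2, and in the second minimum H3 does. The torsion O2-C5-N3-H3 runs from about -175° in the first minimum to 59° at the saddle and to about 10° in the second minimum. The torsion O2-C5-N3-C1 passes from about -10° through -67° in the transition structure to about 170°. At the saddle point C1 and H3 straddle the carbonyl plane and lean toward O2. How does the axis behave? C5-N3 runs from 1.36 Å through 1.44 Å in the transition state to 1.38 Å. For the axis at the saddle point the guess, 1.44 Å, equals what was computed. C5-O2 passes from 1.22 Å through 1.20 Å at the saddle point to 1.22 Å. What else moves? The group joined through C1-N3 turns as well. The tilt about C1-N3, counted from flat, is about 15° in the first minimum, about 50° in the transition state and about 30° in the second minimum. And the nitrogen itself? The angle sum at N3 reads about 340° in the transition structure, against 358° in the first minimum and 358° in the second minimum. Just one of the two paths over the top was calculated.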